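`COC(=O)[C@@H:3]([CH3:5])[S@:7](C)=[O:4]`

H5-O4 forms, H5-C5 breaks and C3-S7 breaks in this reaction: `COC(=O)[C@@H:3]([CH3:5])[S@:7](C)=[O:4]>>COC(=O)[CH:3]=[CH2:5].C[S:7][OH:4]`. The step drawn here, read from left to right, is a sulfoxide syn elimination.

For my own later reference, the reactant is a single molecule, `COC(=O)[C@@H:3]([CH3:5])[S@:7](C)=[O:4]`. C3 is the carbon next to the ester carbonyl, and it is a stereocentre as drawn. It carries one hydrogen, the methyl ester group, the carbon C5 and the sulfur S7. C5 is a plain methyl carbon in the reactant, and H5 is one of its three hydrogens. S7 is a stereocentre as drawn as well. It carries C3, a methyl group and O4, and the sulfur-oxygen link is drawn double. The oxygen and the hydrogen that have to meet belong to the same molecule: O4 hangs on S7, H5 hangs on C5, and C5 and S7 both hang on C3. One bond forms and two break, C5-C3 rises to a double bond, and S7-O4 drops to a single bond. The ester group and the methyl group on sulfur carry none of the changing bonds.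

Two molecules come out. One is methyl acrylate, `[CH2:5]=[CH:3]C(=O)OC`, where C3 bears one hydrogen, the ester group and the new double bond to C5, which is now a methylene end. The other is methanesulfenic acid, `C[S:7][OH:4]`, where the new H5-O4 bond makes a hydroxyl group on S7, and S7 keeps its methyl group. Both stereocentres are gone.

Both barriers are electronic energies in the gas phase, counted from the reactant at its lowest located minimum, on geometries from B3LYP-D3(BJ)/def2-SVP. The barrier of this step: 18.5 kcal/mol at B3LYP/def2-SVP; 18.6 kcal/mol at B3LYP-D3(BJ)/def2-SVP; the move, +0.1 kcal/mol. Of its class 35 steps are computed alike: for them that move has a median of +0.7 kcal/mol, and eight of ten lie between -0.3 kcal/mol and +1.2 kcal/mol: this step lies inside that span. A next step of this class computed alike: its barrier at B3LYP/def2-SVP plus the class's median, give or take 1.0 kcal/mol, is what to expect at B3LYP-D3(BJ)/def2-SVP: it held in eight of ten or more of these steps. For this step too the sum came within the allowance: 19.2 kcal/mol, 0.6 kcal/mol from its barrier at B3LYP-D3(BJ)/def2-SVP; taken as it is, the barrier at B3LYP/def2-SVP misses that at B3LYP-D3(BJ)/def2-SVP by 0.1 kcal/mol; this step is one of the 35 steps counted. On the same geometries the more reliable ωB97M-V/def2-TZVP gives this step a barrier of 32.5 kcal/mol.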